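In the step `CC[C@:5]1(c2ccco2)[CH2:1][C:8](=O)[O:4]1>>CC[C:5](c1ccco1)=[O:4].O=[C:8]=[CH2:1]`, C5 carries an ethyl group and a furan ring, bonded through the furan carbon next to the furan oxygen; its neighbour C1 is a methylene group, and C8 is a carbonyl carbon. The step drawn here, read from left to right, is a [2+2] cycloreversion of a beta-lactone to a ketene and a carbonyl compound. The reactant is a four-membered cyclic ester. Its ring consists of C5, C1, C8 and O4, and the ring oxygen O4 links C5 to C8, whose second oxygen lies outside the ring as the carbonyl oxygen. C5 is a stereocentre in the reactant, with four different groups: the ethyl group, the furan ring, C1 and O4. The product side holds two molecules. One is the ketone `CC[C:5](=[O:4])c1ccco1`, with the ethyl group and the furan ring on C5; the stereocentre at C5 is gone. The other is ketene itself, `[CH2:1]=[C:8]=O`, in which C1 is the methylene end and C8 is the carbon that bears the oxygen. Two bonds break, C1-C5 and O4-C8, and they are opposite edges of the ring. C1-C8 rises to a double bond, and C5-O4 rises to a double bond. Both levels are run on one set of geometries, from B3LYP-D3(BJ)/def2-SVP; by reaction energy is meant the difference between the separate, relaxed molecules of the two sides; the comparison is of electronic energies in the gas phase. The reaction energy of this step is 24.5 kcal/mol at M06-2X/def2-TZVP, 26.4 kcal/mol at ωB97M-V/def2-TZVP, a shift of +1.9 kcal/mol. Over 167 counted steps of this class, the shift has its median at +1.6 kcal/mol; +1.0 kcal/mol to +2.1 kcal/mol holds eight of ten; this step is among those counted and lies inside that span. With a further step of this class in hand, add 1.6 kcal/mol to its reaction energy at M06-2X/def2-TZVP to estimate the one at ωB97M-V/def2-TZVP, allowing 0.6 kcal/mol, as far as that span reaches from the median; that margin is on the change of level alone. For this step the rule yields 24.5 kcal/mol plus 1.6 kcal/mol, that is 26.1 kcal/mol; the calculation at ωB97M-V/def2-TZVP has 26.4 kcal/mol, 0.3 kcal/mol away, inside the margin.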